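`C[C:2]#[N+:8][N-:9]c1ccccc1.CO[C:5]#[CH:6]`

Let us start with what sits on the reacting atoms. In the left-hand molecule, C2 carries a methyl group and is joined by a triple bond to N8, which bears a formal positive charge. N9, next along, bears a formal negative charge and a phenyl ring. In the other molecule, C5 carries a methoxy group, C6 carries a single hydrogen, and a triple bond joins the two. Here is the step as drawn: `C[C:2]#[N+:8][N-:9]c1ccccc1.CO[C:5]#[CH:6]>>CO[c:5]1[n:9](-c2ccccc2)[n:8][c:2](C)[cH:6]1`. The step drawn here, read from left to right, is a 1,3-dipolar cycloaddition of a nitrile imine to an alkyne.

Reading the two sides against each other, we see two bonds form, C2-C6 and N9-C5. C5, with its methoxy group, ends up bonded to N9, with its phenyl ring. C6, with its hydrogen, ends up bonded to C2, with its methyl group. N8 carries no group of its own on either side of the arrow, and in the drawn product it stands between N9 and C2. The ring of the drawn product has five atoms. C2-N8 and C6-C5 both stand in that ring as well.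

Open for now are the height of the barrier and the place of the transition state on the path. For the energies, unless something else is named, barriers are counted from the complex of the two partners and given in electronic energy, in the gas phase, at B3LYP-D3(BJ)/def2-SVP. For the bonds, by bond order is meant the Wiberg bond order in the IAO basis.

Look at C2-C6 and N9-C5: once 1% of the stretch of the path in which the bonds change lies behind, the electronic energy at B3LYP-D3(BJ)/def2-SVP in the gas phase has come to 8.5 kcal/mol above the complex of the two partners; C2-C6 measures 2.65 Å (bond order 0.07), N9-C5 measures 2.57 Å (0.07).

Where does the transition state lie? The transition state comes at 17% of the stretch of the path in which the bonds change. How high does it stand? The calculation puts the climb at a barrier of 10.1 kcal/mol in electronic energy above the complex of the two partners at B3LYP-D3(BJ)/def2-SVP in the gas phase. Beside it stands a barrier of 11.9 kcal/mol in electronic energy above the complex of the two partners at ωB97M-V/def2-TZVP//B3LYP-D3(BJ)/def2-SVP in the gas phase. How much of their change in bond order have the two forming bonds made at that point? The two forming bonds have made 13% of their change in bond order at the transition state, on average: by that measure (under 40% early, over 60% late) it is early; where it lies on the way, in per cent of the stretch, is another measure. The path has a single stage.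

We return to C2-C6 and N9-C5 and read them again: once 49% of the stretch of the path in which the bonds change lies behind, the electronic energy at B3LYP-D3(BJ)/def2-SVP in the gas phase has come to 9.3 kcal/mol below the complex of the two partners; C2-C6 measures 1.95 Å (bond order 0.71), N9-C5 measures 2.09 Å (0.52).

The point at 49% of that stretch is not the path's end: its energy stands 98.3 kcal/mol above the minimum at the product end of the path. The step has a -107.6 kcal/mol reaction energy in electronic energy between the minima at the two ends of the path at B3LYP-D3(BJ)/def2-SVP in the gas phase.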